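Which bonds have to be made and broken in this reaction, and what does each reacting atom carry at the start: `CC(C)(C)[CH:1]=[C:6]=O.COC=[C:4]=[O:7]>>CO/C=[C:4]1\[C@@H:1](C(C)(C)C)[C:6](=O)[O:7]1`?

The step drawn here, read from left to right, is a [2+2] cycloaddition of two ketenes to a 4-alkylidene beta-lactone (the diketene type).

Two bonds have to be made: C1-C4 and C6-O7. No bond has to be broken outright. C1-C6 drops to a single bond, and C4-O7 drops to a single bond. Four atoms take part in these changes: C1 and C6 in one molecule, C4 and O7 in the other.

Take the molecules in turn. The one on the left, `CC(C)(C)[CH:1]=[C:6]=O`, is tert-butylketene. Its cumulated chain runs from C1 through C6 to an oxygen atom that carries no label. C1 is the end carbon of that chain, and it bears one hydrogen and the tert-butyl group. C6 is the central carbon, doubly bonded to C1 and to the unlabelled oxygen.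

The other molecule, `COC=[C:4]=[O:7]`, is methoxyketene. Its central carbon is C4, doubly bonded to O7 and to an unlabelled carbon that bears one hydrogen and the methoxy group. O7 is the terminal oxygen. So tert-butylketene contributes its carbon-carbon double bond C1-C6, and methoxyketene contributes its carbon-oxygen double bond C4-O7. The carbon-oxygen double bond at C6 and the carbon-carbon double bond at C4 stay as drawn.

The product, `CO/C=[C:4]1/[O:7][C:6](=O)[C@@H:1]1C(C)(C)C`, holds a new four-membered ring of C1, C4, O7 and C6. C1 now bears the hydrogen, the tert-butyl group and both ring bonds, and it is a stereocentre as drawn. C6 is a ring carbonyl carbon, O7 is the ring oxygen, and C4 carries the exocyclic double bond to the methoxy-bearing carbon.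

Counted from the separated molecules; in this class two molecules meet at the saddle point; all at B3LYP-D3(BJ)/def2-SVP, geometries and harmonic frequencies too, as ideal gases at 298.15 K and 1 atm each.

A Gibbs free energy of activation adds to the electronic barrier the changes in zero-point energy, thermal enthalpy and, times minus the temperature, entropy.

The barrier goes from 10.6 kcal/mol in electronic energy to 25.9 kcal/mol in free energy: by +15.3 kcal/mol.

The entropy term alone comes to +14.3 kcal/mol: at the saddle point two molecules move as one unit, and free motion has turned into vibration.

272 reactions counted for the class: a median correction of +14.0 kcal/mol, four in five between +13.1 kcal/mol and +14.9 kcal/mol; here it lies over that range.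

For a further reaction of the class: its electronic barrier plus 14.0 kcal/mol, margin 0.9 kcal/mol: enough in at least four of five counted reactions.

For this reaction the sum is 24.6 kcal/mol, the computed barrier 25.9 kcal/mol: a gap of 1.3 kcal/mol, outside the margin.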